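Bonds to break, from `COc1ccccc1-[n:1]1[n:7][c:2](C)[o:9][c:6]1=O>>COc1ccccc1[N-:1][N+:7]#[C:2]C.O=[C:6]=[O:9]`: C2-O9 and N1-C6 have to go, and none has to be made between atoms that start out unbonded. As drawn, from left to right, this step is a loss of carbon dioxide from a 1,3,4-oxadiazol-2(3H)-one to a nitrile imine.

Reactant: a five-membered ring, its atoms running N1, N7, C2, O9, C6 and closing back on N1. The two nitrogens are neighbours, and the ring oxygen O9 links C2 to C6. C6 is the carbonyl carbon: it carries an exocyclic oxygen by a double bond, plus its single bonds to O9 and N1. C2 is double-bonded to N7 as drawn and carries a methyl group. N1 carries the one large substituent, a phenyl ring with a methoxy group on the carbon next to the one attached to N1. N7 and O9 have no substituent.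

Cutting C2-O9 and N1-C6 opens the ring at two places, and C6, O9 and the carbonyl oxygen leave as one unit, carbon dioxide. In that molecule C6-O9 rises to a double bond, so C6 has two double bonds to oxygen. The other product is an open chain of N1, N7 and C2. Its new feature is the triple bond C2-N7, with a formal positive charge on N7 and a formal negative charge on N1. C2 has the methyl group as its only other partner, and N1 has the methoxyphenyl ring.

Geometries from B3LYP-D3(BJ)/def2-SVP; on them electronic energies in the gas phase, barriers from the reactant at its lowest located minimum. This step's barrier is 52.2 kcal/mol at B3LYP/def2-SVP and 52.2 kcal/mol at B3LYP-D3(BJ)/def2-SVP: it moves by 0.0 kcal/mol. Of its class 82 steps are computed alike: for them that move has a median of +0.1 kcal/mol, and eight of ten lie between -0.2 kcal/mol and +0.2 kcal/mol: this step lies inside that span. Between B3LYP/def2-SVP and B3LYP-D3(BJ)/def2-SVP the class's median move is small, +0.1 kcal/mol: on a next step of this class computed alike it is the allowance that counts: 0.3 kcal/mol around the barrier at B3LYP/def2-SVP with the median added, as in eight of ten or more of these steps. On this step itself 52.2 kcal/mol with the median added gives 52.3 kcal/mol, 0.1 kcal/mol from the 52.2 kcal/mol at B3LYP-D3(BJ)/def2-SVP: within that allowance; with nothing added the two barriers lie 0.0 kcal/mol apart; this step is itself among the 82 steps counted.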